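Look at the groups on the reacting atoms in `[CH3:1][OH:8].COc1ccccc1C[CH:6]=[O:9]>>[CH2:1]=[O:8].COc1ccccc1C[CH2:6][OH:9]`. C1 carries hydrogens and the hydroxyl oxygen O8, and nothing else. C6 is the aldehyde carbon: it holds O9, one hydrogen and a methylene group. That methylene group leads to a benzene ring with a methoxy group on the neighbouring ring carbon. The drawing has H1 going from C1 to C6 and H8 going from O8 to O9. C1-O8 rises to a double bond and C6-O9 drops to a single bond.

The step drawn here, read from left to right, is an uncatalysed transfer of two hydrogens from an alcohol to a carbonyl group.

The forecaster reasoned that this pair of transfers should be demanding with no metal or acid to polarise the carbonyl. The forecaster thought the hydrogen on C1 would leave with no strong push behind it. The forecaster judged C6 to be only weakly electrophilic. The forecaster thought the methoxyphenyl group too remote to lower the climb. For the overall balance, the forecaster reasoned that the two halves of the swap should nearly cancel. The forecaster argued that the new carbonyl at C1 would lack any alkyl group to stabilise it, while the forecaster thought the aldehyde at C6 would gain some stabilisation from the carbon beside it. The forecaster concluded that the products should lie above the starting molecules.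

How high does the climb go? The level is ωB97M-V/def2-TZVP//B3LYP-D3(BJ)/def2-SVP in the gas phase and the energies are given in electronic energy, unless something else is named; a barrier is counted from the separated molecules. For this saddle point the calculation finds a 30.0 kcal/mol barrier in electronic energy above the separated molecules at ωB97M-V/def2-TZVP//B3LYP-D3(BJ)/def2-SVP in the gas phase. The blind forecast of 40.0 kcal/mol for the barrier in electronic energy above the separated molecules at ωB97M-V/def2-TZVP//B3LYP-D3(BJ)/def2-SVP in the gas phase lies 10.0 kcal/mol over the calculated value.

Now keep the geometries and change the method. With the saddle point and the minima on both sides kept as optimised at B3LYP-D3(BJ)/def2-SVP, the barrier in electronic energy above the separated molecules in the gas phase comes to 20.8 kcal/mol at B3LYP-D3(BJ)/def2-SVP, 29.1 kcal/mol at M06-2X/6-311+G(d,p), 27.6 kcal/mol at M06-2X/6-31G(d), 22.5 kcal/mol at PBE0-D3(BJ)/def2-TZVP and 30.0 kcal/mol at ωB97M-V/def2-TZVP. Taken one by one against the geometry's own method, going from B3LYP-D3(BJ)/def2-SVP to M06-2X/6-311+G(d,p)//B3LYP-D3(BJ)/def2-SVP, in electronic energy in the gas phase, raises the barrier, counted from the separated molecules, by 8.3 kcal/mol. In the same way, going from B3LYP-D3(BJ)/def2-SVP to M06-2X/6-31G(d)//B3LYP-D3(BJ)/def2-SVP, in electronic energy in the gas phase, raises the barrier, counted from the separated molecules, by 6.8 kcal/mol. The third comparison runs alike: going from B3LYP-D3(BJ)/def2-SVP to PBE0-D3(BJ)/def2-TZVP//B3LYP-D3(BJ)/def2-SVP, in electronic energy in the gas phase, raises the barrier, counted from the separated molecules, by 1.7 kcal/mol.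

Solvent comes in at the end of this survey. Going from the gas phase to a conductor-like polarizable continuum model of acetonitrile at B3LYP-D3(BJ)/def2-SVP, in electronic energy, raises the barrier, counted from the separated molecules, by 2.6 kcal/mol. Next, going from the gas phase to the SMD (solvation model based on density) continuum model of acetonitrile at B3LYP-D3(BJ)/def2-SVP, in electronic energy, raises the barrier, counted from the separated molecules, by 1.7 kcal/mol. Also, going from the gas phase to a conductor-like polarizable continuum model of toluene at B3LYP-D3(BJ)/def2-SVP, in electronic energy, raises the barrier, counted from the separated molecules, by 1.5 kcal/mol.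

Where does the step lead? The path has a reaction energy in electronic energy between the minima at the two ends of the path at ωB97M-V/def2-TZVP//B3LYP-D3(BJ)/def2-SVP in the gas phase that comes to 7.2 kcal/mol. It also has a reaction energy in electronic energy between the minima at the two ends of the path at B3LYP-D3(BJ)/def2-SVP in the gas phase that comes to 8.4 kcal/mol. The step has a reaction energy in electronic energy between the separate, relaxed molecules of the two sides at ωB97M-V/def2-TZVP//B3LYP-D3(BJ)/def2-SVP in the gas phase that comes to 3.9 kcal/mol. The blind forecast of 5.0 kcal/mol for the reaction energy in electronic energy between the separate, relaxed molecules of the two sides at ωB97M-V/def2-TZVP//B3LYP-D3(BJ)/def2-SVP in the gas phase lies 1.1 kcal/mol over the calculated value and counts as a hit.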